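`CCOC[C@]1([C:4](c2cc(F)c3[nH]ccc3c2)=[O:7])CCNC1.[FeH2:5]<-1<-2(<-[C-]#[O+])<-[NH:6](CC[P:3]2(C(C)C)C(C)C)CC[P]1(C(C)C)C(C)C`

Next to iron Fe5 sit the hydrides H5a and H5b, the phosphorus atom P3 and the amine nitrogen N6, which carries hydrogen H6. The partner is a ketone: carbonyl carbon C4 is bonded to O7, to the benzene part of a fluoroindole ring, and to a pyrrolidine ring carbon that also carries an ethoxymethyl group. The step reads as follows: `CCOC[C@]1([C:4](c2cc(F)c3[nH]ccc3c2)=[O:7])CCNC1.[FeH2:5]<-1<-2(<-[C-]#[O+])<-[NH:6](CC[P:3]2(C(C)C)C(C)C)CC[P]1(C(C)C)C(C)C>>CCOC[C@]1([C@@H:4](c2cc(F)c3[nH]ccc3c2)[O-:7])CCNC1.[FeH+:5]<-1<-2(<-[P:3](CC[NH:6]2CC[P]1(C(C)C)C(C)C)(C(C)C)C(C)C)<-[C-]#[O+]`. Arrows in the drawing mark ligands that give both electrons of the bond. At the start Fe5 carries carbon monoxide and an amine pincer with two diisopropylphosphino arms. By the drawing, C4-H5a forms, and Fe5-H5a breaks. The step is a hydride transfer from iron to a carbonyl carbon, which gives an ion pair. The two drawn molecules form one complex at the start. The origin of energies and geometries is a neural network potential named OrbMol v2. The complex was computed as a singlet throughout.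

The forecaster was given the structures, the type of step, the method and a remark on the start, and no number. The forecaster reasoned that the hydrides H5a and H5b, across from one another on Fe5, each pushed strongly on the other's bond, which left H5a unusually loose and hydridic. It judged that carbon monoxide withdrew some density while the electron-rich phosphine arms and the amine kept the iron rich, so that H5a should leave readily. It regarded the fluoroindole ring as only a modest activator of the aryl ketone carbon C4, and it expected the adjacent quaternary ring carbon to crowd the approach, especially against the isopropyl groups, and to push the barrier above that of a simple ketone. It reasoned that H6 could stabilise the developing negative charge on O7 through a hydrogen bond while staying on N6, which made the path stepwise rather than a concerted double transfer. It weighed the heavy cost of separating charge in the gas phase against the tight ion pair, and it judged that the attraction, the hydrogen bond, the new carbon-hydrogen bond and the remaining hydride across from the vacated site offset most of that cost, leaving a mildly uphill step and a moderate barrier. The forecaster then expected, for an uphill step, a somewhat late saddle point near the ion pair in energy, with C4-H5a still well stretched and Fe5-H5a drawn out from its length at the outset.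

The earlier and later steps of the cycle were left out. The electronic energies include no zero-point energy, while a hydrogen moves in this step. OrbMol v2 was fitted to ωB97M-V/def2-TZVPD, and a small network trained at that level on similar steps corrected its electronic energies. No bond lengths are given for the start and the end, as too few were checked. Gas-phase electronic energy is meant, measured from the first minimum. The step crosses a 13.4 kcal/mol barrier. Only one starting arrangement and conformer of the partners was followed. Counted from the start, the final form is 10.1 kcal/mol higher. The ion pair at the finish faces 3.3 kcal/mol for the reverse step. At the end H6 is still on N6 and holds O7, and the two ions lie together as a pair. At the end H5a still bridges to Fe5, although the drawing gives no bond.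

C4-H5a is 1.59 Å at the top, and Fe5-H5a comes to 1.72 Å at the top. At the top O7···H6 measures 2.12 Å, and N6-H6 stands at 1.02 Å at the top. At the top O7-C4 is 1.26 Å, and Fe5-N6 stands at 2.07 Å at the top. Fe5-H5b is 1.52 Å at the top, and Fe5-P3 measures 2.26 Å at the top. Set against the forecast, on C4-H5a at the transition state the forecaster offered 1.60 Å, which is 0.01 Å too long, and the forecast of 1.72 Å for Fe5-H5a at the saddle point met the computed value. On the energies, for the barrier the forecast was 14.0 kcal/mol, 0.6 kcal/mol too high, and on the end minus the start the forecaster said 6.0 kcal/mol, which is 4.1 kcal/mol too low.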